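`CCc1cc[c:6]([N:8]=[N+:2]=[N-:3])[n:4]c1`

Student: A paper quotes one barrier for a step of this azide, so how far does that number differ from one level of theory to another?

Tutor: Start with what the drawing gives you. The azide group stands on C6 of a six-membered ring, and its chain runs N8, N2, N3 outward from that carbon. Formally N2 carries the plus charge and N3 the minus charge. Right beside C6 in the ring sits the ring nitrogen N4, and an ethyl group stands on a ring carbon separated from N4 by one further ring carbon. Here is the step: `CCc1cc[c:6]([N:8]=[N+:2]=[N-:3])[n:4]c1>>CCc1cc[c:6]2[n:8][n:2][n:3][n:4]2c1`. The step drawn here, read from left to right, is an azide-tetrazole ring closure. The new bond is N4-N3, between the ring nitrogen and the end of the azide chain, so the product as drawn has a five-membered ring built onto the six-membered one.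

The saddle point and the minima on both sides were optimised at B3LYP-D3(BJ)/def2-SVP in the gas phase, and every other level here is a single point on those geometries. So we have three things to ask. How high is the barrier at the geometry's own level? What does each other level give? How far does each of those stand from the geometry's own level?

Energies are given in electronic energy at B3LYP-D3(BJ)/def2-SVP in the gas phase, unless something else is named, and a barrier is counted from the reactant at its lowest located minimum. For the azide closing onto N4, the calculation gives a barrier of 20.4 kcal/mol in electronic energy above the reactant at its lowest located minimum at B3LYP-D3(BJ)/def2-SVP in the gas phase. Staying with that basis set, the step shows a barrier of 21.0 kcal/mol in electronic energy above the reactant at its lowest located minimum at B3LYP/def2-SVP//B3LYP-D3(BJ)/def2-SVP in the gas phase. The next basis set in line yields a barrier of 20.2 kcal/mol in electronic energy above the reactant at its lowest located minimum at B3LYP-D3(BJ)/def2-TZVP//B3LYP-D3(BJ)/def2-SVP in the gas phase. Another functional with another basis set brings a barrier of 21.0 kcal/mol in electronic energy above the reactant at its lowest located minimum at M06-2X/6-31G(d)//B3LYP-D3(BJ)/def2-SVP in the gas phase. A further level arrives at a barrier of 19.9 kcal/mol in electronic energy above the reactant at its lowest located minimum at ωB97M-V/def2-TZVP//B3LYP-D3(BJ)/def2-SVP in the gas phase. The remaining level comes out with a barrier of 20.7 kcal/mol in electronic energy above the reactant at its lowest located minimum at ωB97X-D/6-311+G(d,p)//B3LYP-D3(BJ)/def2-SVP in the gas phase.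

Now the reaction energies, in the same order of levels. The geometry's own level returns a 0.8 kcal/mol reaction energy in electronic energy between the separate, relaxed molecules of the two sides at B3LYP-D3(BJ)/def2-SVP in the gas phase. Next stands a 1.6 kcal/mol reaction energy in electronic energy between the separate, relaxed molecules of the two sides at B3LYP/def2-SVP//B3LYP-D3(BJ)/def2-SVP in the gas phase. Then comes a 0.7 kcal/mol reaction energy in electronic energy between the separate, relaxed molecules of the two sides at B3LYP-D3(BJ)/def2-TZVP//B3LYP-D3(BJ)/def2-SVP in the gas phase. The following level has a -5.6 kcal/mol reaction energy in electronic energy between the separate, relaxed molecules of the two sides at M06-2X/6-31G(d)//B3LYP-D3(BJ)/def2-SVP in the gas phase. After it we find a -5.2 kcal/mol reaction energy in electronic energy between the separate, relaxed molecules of the two sides at ωB97M-V/def2-TZVP//B3LYP-D3(BJ)/def2-SVP in the gas phase. The series closes with a -4.0 kcal/mol reaction energy in electronic energy between the separate, relaxed molecules of the two sides at ωB97X-D/6-311+G(d,p)//B3LYP-D3(BJ)/def2-SVP in the gas phase.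

Back to the barrier, then, and to your question of how far the levels stand apart. Beginning on the same basis set, set against B3LYP-D3(BJ)/def2-SVP, B3LYP/def2-SVP//B3LYP-D3(BJ)/def2-SVP moves the barrier, counted from the reactant at its lowest located minimum, by 0.7 kcal/mol, which counts as about the same, both in electronic energy in the gas phase. With the next basis set, set against B3LYP-D3(BJ)/def2-SVP, B3LYP-D3(BJ)/def2-TZVP//B3LYP-D3(BJ)/def2-SVP moves the barrier, counted from the reactant at its lowest located minimum, by 0.1 kcal/mol, which counts as about the same, both in electronic energy in the gas phase. Turning to the other functionals, set against B3LYP-D3(BJ)/def2-SVP, M06-2X/6-31G(d)//B3LYP-D3(BJ)/def2-SVP moves the barrier, counted from the reactant at its lowest located minimum, by 0.6 kcal/mol, which counts as about the same, both in electronic energy in the gas phase. Next in the series, set against B3LYP-D3(BJ)/def2-SVP, ωB97M-V/def2-TZVP//B3LYP-D3(BJ)/def2-SVP moves the barrier, counted from the reactant at its lowest located minimum, by 0.5 kcal/mol, which counts as about the same, both in electronic energy in the gas phase. Last of all, set against B3LYP-D3(BJ)/def2-SVP, ωB97X-D/6-311+G(d,p)//B3LYP-D3(BJ)/def2-SVP moves the barrier, counted from the reactant at its lowest located minimum, by 0.4 kcal/mol, which counts as about the same, both in electronic energy in the gas phase.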